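Question: what barrier does the step below have under two kinds of calculation, where does that pair of barriers stand among steps of its class, and what allowance goes with a next step of the class?

The groups on and next to the reacting atoms can be read off the reaction as drawn: `CS(=O)(=O)[N:2]=[N+:4]=[N-:1].COC[C:5](C(=O)OC)=[CH2:6]>>COC[C@:5]1(C(=O)OC)[N:1]=[N:4][N:2](S(C)(=O)=O)[CH2:6]1`. As drawn, from left to right, this step is a 1,3-dipolar cycloaddition of an azide to an alkene.

In the azide `CS(=O)(=O)[N:2]=[N+:4]=[N-:1]`, a methanesulfonyl group is joined through sulfur to N2, the inner end of the chain N2, N4, N1. N4, the middle atom, carries the formal positive charge. N1, the outer end, carries the formal negative charge and bears no other group. In the alkene `[CH2:6]=[C:5](COC)C(=O)OC`, the double bond joins C5 to C6. C6 is a methylene end with two hydrogens and no other group. C5 carries no hydrogen: it bears a methyl ester group, whose carbonyl carbon stands directly on C5, and a methoxymethyl group, joined through its methylene carbon, which carries the ether oxygen.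

Two bonds form: N2-C6 joins the sulfonyl-bearing nitrogen to the methylene end, and N1-C5 joins the outer nitrogen to the carbon with the two groups. C6-C5 drops to a single bond, and N2-N4 drops to a single bond. N4-N1 is drawn double on both sides of the arrow.

The product `COC[C@@:5]1(C(=O)OC)[CH2:6][N:2](S(C)(=O)=O)[N:4]=[N:1]1` holds a new five-membered ring of C5, N1, N4, N2 and C6, and it carries no formal charges. C5 is now a stereocentre, drawn as one configuration.

Counted from the separated molecules: electronic energies, gas phase, geometries from B3LYP-D3(BJ)/def2-SVP throughout. At M06-2X/def2-TZVP this step's barrier is 20.0 kcal/mol, at ωB97M-V/def2-TZVP 17.1 kcal/mol: a move by -2.9 kcal/mol. Among the 443 steps of its class computed alike the median move is -2.4 kcal/mol; between -2.7 kcal/mol and -1.9 kcal/mol lie eight of ten: this step lies under the lower end of that span. A next step of this class computed alike: its barrier at M06-2X/def2-TZVP plus the class's median, give or take 0.5 kcal/mol, is what to expect at ωB97M-V/def2-TZVP: it held in eight of ten or more of these steps. Held against this step: the sum, 17.6 kcal/mol, lies 0.5 kcal/mol from the barrier at ωB97M-V/def2-TZVP, 17.1 kcal/mol: inside the allowance.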